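The forecaster had the drawn structures, the bonds that change, the level, the medium and the question. It had no number from the calculation: no energy, no distance, no bond order. I start where it started. I write the step down: `[CH:1]#[N+:5][NH-:6].COc1cccc(C[C:9]#[CH:2])c1>>COc1cccc(C[c:9]2[cH:1][n:5][nH:6][cH:2]2)c1`.

As drawn, from left to right, this step is a 1,3-dipolar cycloaddition of a nitrile imine to an alkyne.

Partner A is `[CH:1]#[N+:5][NH-:6]`, which bears C1, N5 and N6, and partner B is `[CH:2]#[C:9]Cc1cccc(OC)c1`, which bears C2 and C9.

I read the drawing slowly. C1 and N6 are the two ends of partner A, and N5 stands between them. C1 carries one hydrogen. N6 carries one hydrogen too. N5 bears the formal plus charge and N6 the formal minus charge. Partner B is a terminal alkyne. C2 is the end carbon, with its hydrogen. C9 carries a methylene group, and that methylene leads to a benzene ring with a methoxy group in the meta position. Two bonds form: C1-C9 and N6-C2. The new ring has five members: C1, N5, N6, C2 and C9. N6 keeps its hydrogen in the product. The methylene arm stays on C9. That is what the structures give me.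

Now the forecaster's reasoning, as I retell it. The forecaster judged partner A to be a reactive dipole. It reasoned that putting C1 on the substituted carbon C9 should make this path somewhat costlier than the alternative. The forecaster concluded that this cost should raise the barrier a little. It expected a very exothermic step. The forecaster reasoned that a reactive dipole and a strong driving force should give an early transition state. Both new bonds should still be long there. It thought the substituent on C9 should hold C1-C9 back. It expected the two distances to lie close, with N6-C2 slightly the longer.

Now the calculation. I go to the saddle point and take the forming bonds one at a time. I begin with the carbon-carbon contact. The optimised structure has a C1-C9 distance of 2.31 Å at the transition state. The forecast of 2.25 Å for C1-C9 is 0.06 Å shorter than the calculated value and counts as a hit. The carbon-nitrogen contact is next. In the same structure I find an N6-C2 distance of 2.39 Å. The forecast of 2.35 Å for N6-C2 is 0.04 Å shorter than the calculated value and counts as a hit. For scale, the product end of the path has a C1-C9 distance of 1.42 Å at the product end of the path and an N6-C2 distance of 1.36 Å.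

How far have these bonds come? I want a second measure. By bond order is meant the Wiberg bond order in the IAO basis, by charge the IAO charge, at B3LYP-D3(BJ)/def2-SVP. For the forming pair, the bond order of C1-C9 at the transition state, 0.24, and that of N6-C2, 0.22, are about the same. I also look at bonds already present in the partners. I note N5-N6 with a bond order of 1.48 at the transition state, C1-N5 with a bond order of 2.13 and C9-C2 with a bond order of 2.62. Now the progress of the forming pair. C1-C9 has covered 18% of the way to its product bond order, and N6-C2 has covered 17% of the way to its product bond order. The two forming bonds have made 18% of their change in bond order on average. C1-C9 and N6-C2 are about equally far along at the transition state, with a synchronicity of 0.97 at the transition state. As for the position of the saddle point on the path, the blind forecast that the transition state would be early holds: this is an early transition state.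

Next I want energies. What follows is electronic energy at B3LYP-D3(BJ)/def2-TZVP on geometries from B3LYP-D3(BJ)/def2-SVP in the gas phase, with each barrier counted from the complex of the two partners, wherever nothing else is named. The frontier orbitals come before the climb. The gap from the HOMO of partner B to the LUMO of partner A at B3LYP-D3(BJ)/def2-SVP, 5.3 eV, is smaller than the gap from the HOMO of partner A to the LUMO of partner B at B3LYP-D3(BJ)/def2-SVP, 6.3 eV. Charge at the saddle point is the next thing I check. Partner A has given up 0.03 e of charge at the transition state, and partner B has taken up 0.03 e of charge at the transition state. Reaching that geometry has a price for each partner. The electronic distortion energy of partner A at B3LYP-D3(BJ)/def2-SVP in the gas phase, 11.3 kcal/mol, is larger than that of partner B, 6.4 kcal/mol. Next comes an electronic interaction energy of -12.4 kcal/mol between the two distorted partners at the transition state at B3LYP-D3(BJ)/def2-SVP in the gas phase. As for the shape of the path, the path runs in one stage. Across the step I get a reaction energy of -94.8 kcal/mol at B3LYP-D3(BJ)/def2-TZVP//B3LYP-D3(BJ)/def2-SVP in the gas phase, in electronic energy, between the minima at the two ends of the path.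

Two heights remain. One is a 5.4 kcal/mol barrier at B3LYP-D3(BJ)/def2-SVP in the gas phase, in electronic energy, above the separated molecules. The other, the one I came for, is a 13.7 kcal/mol barrier at B3LYP-D3(BJ)/def2-TZVP//B3LYP-D3(BJ)/def2-SVP in the gas phase, in electronic energy, above the complex of the two partners. The blind forecast of 12.5 kcal/mol for the barrier in electronic energy above the complex of the two partners at B3LYP-D3(BJ)/def2-TZVP//B3LYP-D3(BJ)/def2-SVP in the gas phase lies 1.2 kcal/mol under the calculated value and counts as a hit.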